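Question: for the cycloaddition `CO[C:1]([CH:6]=[CH2:8])=[CH2:5].CO/[CH:3]=[CH:4]/[N+](=O)[O-]>>CO[C:1]1=[CH:6][CH2:8][C@@H:4]([N+](=O)[O-])[C@H:3](OC)[CH2:5]1`, how high is the barrier at each of the levels applied to one set of optimised geometries?

The bonds change within a ring of six reacting atoms at the saddle point, made up of C1, C5, C3, C4, C8 and C6, and the approach is endo. Four of these atoms come from the diene `CO[C:1]([CH:6]=[CH2:8])=[CH2:5]`. There C1 carries a methoxy group and is joined to the methylene end C5 by a double bond, while C6 and the methylene end C8 make up the vinyl group. The other two atoms, C3 and C4, are the alkene carbons of `CO/[CH:3]=[CH:4]/[N+](=O)[O-]`. C3 bears a methoxy group and C4 bears the nitro group.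

Reading the product `CO[C:1]1=[CH:6][CH2:8][C@@H:4]([N+](=O)[O-])[C@H:3](OC)[CH2:5]1` against the reactants tells which bonds are involved. C8-C4 forms and C5-C3 forms, so a cyclohexene closes. C8-C6 drops to a single bond, C1-C5 drops to a single bond and C4-C3 drops to a single bond. C6-C1 rises to a double bond, which leaves the methoxy group of C1 on the double bond of the product. In the product the nitro-bearing C4 is joined to C8 and the methoxy-bearing C3 is joined to C5.

The saddle point and the minima on both sides were optimised at B3LYP-D3(BJ)/def2-SVP, and each further level is a single point on those geometries. Two things are open. What does the climb from the reactants to the saddle point cost at the geometry's own level? How does that number differ at each further level?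

The convention comes before any energy: the level is B3LYP-D3(BJ)/def2-SVP in the gas phase and the energies are given in electronic energy, unless something else is named; a barrier is counted from the separated molecules. At the geometry's own level the saddle point stands at a barrier of 11.5 kcal/mol in electronic energy above the separated molecules at B3LYP-D3(BJ)/def2-SVP in the gas phase. The product side is described by a reaction energy in electronic energy between the separate, relaxed molecules of the two sides at B3LYP-D3(BJ)/def2-SVP in the gas phase that comes to -43.5 kcal/mol.

Next is the level whose name shares the same three letters and a digit. The single points yield a barrier of 21.3 kcal/mol in electronic energy above the separated molecules at B3LYP/6-31G(d)//B3LYP-D3(BJ)/def2-SVP in the gas phase. Against the geometry's own level, in electronic energy in the gas phase, the change from B3LYP-D3(BJ)/def2-SVP to B3LYP/6-31G(d)//B3LYP-D3(BJ)/def2-SVP raises the barrier, counted from the separated molecules, by 9.8 kcal/mol. For the whole reaction this level has a reaction energy in electronic energy between the separate, relaxed molecules of the two sides at B3LYP/6-31G(d)//B3LYP-D3(BJ)/def2-SVP in the gas phase that comes to -35.9 kcal/mol.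

The third level keeps the basis set of the optimisation. Here the calculation finds a barrier of 16.0 kcal/mol in electronic energy above the separated molecules at ωB97X-D/def2-SVP//B3LYP-D3(BJ)/def2-SVP in the gas phase. As for the shift, in electronic energy in the gas phase, the change from B3LYP-D3(BJ)/def2-SVP to ωB97X-D/def2-SVP//B3LYP-D3(BJ)/def2-SVP raises the barrier, counted from the separated molecules, by 4.5 kcal/mol. The reaction comes with a reaction energy in electronic energy between the separate, relaxed molecules of the two sides at ωB97X-D/def2-SVP//B3LYP-D3(BJ)/def2-SVP in the gas phase that comes to -51.2 kcal/mol.

The fourth level changes both parts of the name. Its single points lead to a barrier of 18.4 kcal/mol in electronic energy above the separated molecules at M06-2X/def2-TZVP//B3LYP-D3(BJ)/def2-SVP in the gas phase. The reaction is assigned a reaction energy in electronic energy between the separate, relaxed molecules of the two sides at M06-2X/def2-TZVP//B3LYP-D3(BJ)/def2-SVP in the gas phase that comes to -43.4 kcal/mol. As for the barrier's shift, in electronic energy in the gas phase, the change from B3LYP-D3(BJ)/def2-SVP to M06-2X/def2-TZVP//B3LYP-D3(BJ)/def2-SVP raises the barrier, counted from the separated molecules, by 6.9 kcal/mol.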